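`Fc1cc(F)cc([C:5]#[CH:6])c1.C[S:7][OH:2]`

C5-S7 and C6-H2 have to be made and O2-H2 has to be broken in this reaction: `Fc1cc(F)cc([C:5]#[CH:6])c1.C[S:7][OH:2]>>C[S@:7]([C:5](c1cc(F)cc(F)c1)=[CH2:6])=[O:2]`. As drawn, from left to right, this step is a syn addition of a sulfenic acid to an alkyne over five centres, giving the vinyl sulfoxide.

What are the two molecules? The alkyne is terminal: C6 carries one hydrogen, and C5 carries a phenyl ring with a fluorine at each of its two meta positions. In the sulfenic acid, S7 carries a methyl group and O2, and O2 carries H2.

Which atoms meet? O2-H2 breaks, and C6-H2 forms at the terminal carbon of the alkyne. C5-S7 forms at the carbon that bears the ring.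

What is new in the product? C5 now bears S7 beside the ring, and C6 is a methylene end with the former H2 beside its original hydrogen. C6-C5, triple in the alkyne, is drawn double. O2 has no hydrogen now and is drawn doubly bonded to S7, and S7, bearing the methyl group, O2 and C5, is drawn as a stereocentre.

How high is the barrier to this change?

Geometries from B3LYP-D3(BJ)/def2-SVP; on them electronic energies in the gas phase, barriers from the separated molecules. 6.2 kcal/mol at B3LYP-D3(BJ)/def2-SVP, 12.3 kcal/mol at ωB97M-V/def2-TZVP: this step's barrier moves by +6.1 kcal/mol between the two. That move has a median of +6.1 kcal/mol in its class (338 steps computed alike) and runs from +5.4 kcal/mol to +6.8 kcal/mol in eight of ten: this step lies inside that span. With the median of the class added, the barrier at B3LYP-D3(BJ)/def2-SVP met the one at ωB97M-V/def2-TZVP within 0.7 kcal/mol in eight of ten or more of the counted steps; the same sum and allowance serve for a next step computed alike. With nothing added this step's barriers at B3LYP-D3(BJ)/def2-SVP and at ωB97M-V/def2-TZVP lie 6.1 kcal/mol apart; adding the median gives 12.3 kcal/mol and leaves 0.0 kcal/mol: within the allowance. This step belongs to the 338 steps counted.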